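`Clc1ccc(/[CH:6]=[S+:3]/[O-:1])cc1.CC(=O)[C:9]#[CH:7]`

In the sulfine, C6 carries a hydrogen and a chlorophenyl ring and is drawn with a double bond to S3. S3 bears O1, and the drawing places a formal positive charge on S3 and a formal negative charge on O1. In the alkyne, C7 is the terminal carbon with its hydrogen, and C9 carries the acetyl group, whose carbonyl carbon stands next to the triple bond. The reaction as drawn is `Clc1ccc(/[CH:6]=[S+:3]/[O-:1])cc1.CC(=O)[C:9]#[CH:7]>>CC(=O)[C:9]1=[CH:7][C@H:6](c2ccc(Cl)cc2)[S:3][O:1]1`. As drawn, from left to right, this step is a 1,3-dipolar cycloaddition of a sulfine (a thiocarbonyl oxide) to an alkyne. The three atoms C6, S3 and O1 make up the sulfine's side of the new ring, and C7 and C9 make up the alkyne's side. Two bonds form: C6-C7 joins the carbon with the chlorophenyl ring to the terminal alkyne carbon, and O1-C9 joins the oxygen to the carbon with the acetyl group. The drawn product holds a five-membered ring in the sequence O1, S3, C6, C7, C9, and it carries no formal charges. C6-S3 drops to a single bond. C7-C9, a triple bond in the alkyne, is drawn as a double bond in the ring. In the product the chlorophenyl ring stays on C6, the hydrogen stays on C7, and the acetyl group stays on C9. What the drawing leaves open is how high the barrier stands, where on the way the transition state lies, and in what order the two new bonds take shape.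

Throughout, barriers are counted from the complex of the two partners; unless something else is named they are given in electronic energy, in the gas phase, at B3LYP-D3(BJ)/def2-SVP. The bond orders are of Wiberg's kind, in the IAO basis and the charges are IAO charges. The atoms to watch are the pair C6 and C7 and the pair O1 and C9. At 24% of the stretch of the path in which the bonds change the electronic energy at B3LYP-D3(BJ)/def2-SVP in the gas phase is 11.9 kcal/mol above the complex of the two partners, with C6-C7 at 2.24 Å (bond order 0.24), O1-C9 at 2.39 Å (0.14). Where does the transition state lie? The transition state comes at 35% of the stretch of the path in which the bonds change. For the climb to this saddle point, the calculation gives a barrier in electronic energy above the complex of the two partners at B3LYP-D3(BJ)/def2-SVP in the gas phase that comes to 13.3 kcal/mol. Beside it stands a barrier in electronic energy above the complex of the two partners at ωB97M-V/def2-TZVP//B3LYP-D3(BJ)/def2-SVP in the gas phase that comes to 20.3 kcal/mol. How far have C6-C7 and O1-C9 come there? The two forming bonds have made 31% of their change in bond order at the transition state, on average: by that measure (under 40% early, over 60% late) it is early; where it lies on the way, in per cent of the stretch, is another measure. Which of the two has come further? C6-C7 is further along than O1-C9 at the transition state. And do the two bonds change together or one after the other? Along the path O1-C9 lags behind C6-C7. In the calculation, C6-C7 is half changed at 40% of the stretch of the path in which the bonds change, and O1-C9 is half changed at 61% of that stretch. Along the path the bonds change in one stage.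

The atoms to look at next are again C6, C7, O1 and C9. At 96% of the stretch of the path in which the bonds change the electronic energy at B3LYP-D3(BJ)/def2-SVP in the gas phase is 36.7 kcal/mol below the complex of the two partners, with C6-C7 at 1.55 Å (bond order 0.98), O1-C9 at 1.45 Å (0.96). The point at 96% of that stretch is not the path's end: its energy stands 21.9 kcal/mol above the minimum at the product end of the path. The step as a whole has a -58.6 kcal/mol reaction energy in electronic energy between the minima at the two ends of the path at B3LYP-D3(BJ)/def2-SVP in the gas phase. Oxidised sulfur needs a larger basis than def2-SVP. With the geometries unchanged, a better level, ωB97M-V/def2-TZVP, gives this step a reaction energy of -50.7 kcal/mol.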